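Read the starting material `C[C:3]([O:6][C@@H:5](C1CC1)[CH:7]=[CH2:9])=[CH2:1]` from the oxygen outward. O6 joins two carbon arms. On one side is C3, which carries a methyl group and a double bond to the terminal methylene C1. On the other side is C5, a stereocentre that carries a cyclopropyl ring and a vinyl group made of C7 and the terminal methylene C9. Counting along the chain gives C1, C3, O6, C5, C7, C9, so the two methylene ends are the outer atoms of a run of six.

The product `C[C:3](=[O:6])[CH2:1][CH2:9]/[CH:7]=[CH:5]\C1CC1` is a methyl ketone with a cyclopropyl-substituted alkene further down the chain. Comparing the two drawings shows what has to happen. C1-C9 forms. O6-C5 breaks. C3-O6 rises to a double bond and becomes the ketone carbonyl, while C1-C3 drops to a single bond. C5-C7 rises to a double bond next to the cyclopropyl ring, and C7-C9 drops to a single bond. All of this is one step in the calculation. At the saddle point the reacting atoms form a ring of six atoms in a chair shape.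

For somebody planning to use this rearrangement, two things are open. How high is the barrier? And how does that number differ when the energy is evaluated at another level? A convention comes before any energy: unless something else is named, an energy here is an electronic energy at B3LYP-D3(BJ)/def2-SVP in the gas phase, and a barrier is counted from the reactant at its lowest located minimum.

The saddle point and the minima on both sides were optimised at B3LYP-D3(BJ)/def2-SVP, and there the rearrangement has a barrier of 26.8 kcal/mol in electronic energy above the reactant at its lowest located minimum at B3LYP-D3(BJ)/def2-SVP in the gas phase. For the balance between the enol ether and the ketone, the computed result is a -20.6 kcal/mol reaction energy in electronic energy between the separate, relaxed molecules of the two sides at B3LYP-D3(BJ)/def2-SVP in the gas phase.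

Next comes the level that shares its functional name with the geometry's own. Here the step has a barrier of 28.6 kcal/mol in electronic energy above the reactant at its lowest located minimum at B3LYP/6-31G(d)//B3LYP-D3(BJ)/def2-SVP in the gas phase. As for the shift, set against B3LYP-D3(BJ)/def2-SVP, B3LYP/6-31G(d)//B3LYP-D3(BJ)/def2-SVP raises the barrier, counted from the reactant at its lowest located minimum, by 1.8 kcal/mol, both in electronic energy in the gas phase. The energy balance at this level is a -20.5 kcal/mol reaction energy in electronic energy between the separate, relaxed molecules of the two sides at B3LYP/6-31G(d)//B3LYP-D3(BJ)/def2-SVP in the gas phase.

The remaining level shares its basis set with the geometry's own. It assigns the step a barrier of 33.8 kcal/mol in electronic energy above the reactant at its lowest located minimum at ωB97X-D/def2-SVP//B3LYP-D3(BJ)/def2-SVP in the gas phase. The ketone side comes out with a -22.1 kcal/mol reaction energy in electronic energy between the separate, relaxed molecules of the two sides at ωB97X-D/def2-SVP//B3LYP-D3(BJ)/def2-SVP in the gas phase. For the barrier, set against B3LYP-D3(BJ)/def2-SVP, ωB97X-D/def2-SVP//B3LYP-D3(BJ)/def2-SVP raises the barrier, counted from the reactant at its lowest located minimum, by 7.0 kcal/mol, both in electronic energy in the gas phase.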